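Let us start from the bonds, with the whole step on the board: `CO[C:3]1=[N:7][C@H:2](c2cccc(C#N)c2)[CH2:1]1>>CO[C:3](/[N:7]=[CH:2]/c1cccc(C#N)c1)=[CH2:1]`. C1-C2 breaks. C1-C3 rises to a double bond, N7-C2 rises to a double bond, and C3-N7 drops to a single bond. All four atom pairs are bonded already in the reactant, and no new partner comes in. As drawn, from left to right, this step is a four-electron ring opening of a 1-azetine.

Now we look at what sits on those atoms. The reactant is a four-membered ring. C3 carries the methoxy group, and C1 is a methylene with its two hydrogens. C2 holds one hydrogen and a benzene ring with a cyano group in the meta position. The bond that has to go joins the methylene carbon to the carbon with the aryl ring. In the product, C1, C3, N7 and C2 form an open chain, with the methoxy group still on C3 and the aryl ring still on C2.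

We have a few things to ask. How long is C1-C2 at the saddle point? How far have the other three bonds moved by then? And do the four changes run as one event, or does the path come apart into stages?

Take the stretch. The optimised structures have C1-C2 at 1.57 Å at the reactant end of the path and C1-C2 at 2.17 Å at the transition state.

To follow the bond changes we fix our terms: charges are IAO charges and bond orders are Wiberg bond orders in the IAO basis, at B3LYP-D3(BJ)/def2-SVP. The breaking bond shows a C1-C2 bond order of 0.53 at the transition state, and C1-C2 stands at 49% of its change in bond order. The other three bonds show a C1-C3 bond order of 1.26, an N7-C2 bond order of 1.27 and a C3-N7 bond order of 1.48.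

Where does that leave the saddle point between reactant and product? This is a central transition state. And the path as a whole? Along the path the bonds change in one stage.

How does charge sit on the two ends of the breaking bond as they part? The methylene end has a charge of -0.29 e on C1 at the reactant end of the path and a charge of -0.38 e on C1 at the transition state. The end with the aryl ring has a charge of 0.02 e on C2 at the reactant end of the path and a charge of 0.05 e on C2 at the transition state.

Now the energies, and our convention for them: barriers are counted from the reactant at its lowest located minimum; unless something else is named they are given in free energy (harmonic, 1 M), in the gas phase, at ωB97M-V/def2-TZVP//B3LYP-D3(BJ)/def2-SVP. How high is the climb? For this opening the calculation gives a 33.3 kcal/mol barrier in free energy (harmonic, 1 M) above the reactant at its lowest located minimum at ωB97M-V/def2-TZVP//B3LYP-D3(BJ)/def2-SVP in the gas phase. And where does the step end? The open chain stands at a reaction energy in free energy (harmonic, 1 M) between the separate, relaxed molecules of the two sides at ωB97M-V/def2-TZVP//B3LYP-D3(BJ)/def2-SVP in the gas phase that comes to 0.9 kcal/mol.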